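`FC(F)(F)c1ccc([N:1]=[N+:4]=[N-:2])cc1.C/[CH:9]=[CH:3]\OC(F)(F)F`

The azide carries a benzene ring on N1, and the para position of that ring bears a trifluoromethyl group. N4 is the middle nitrogen, with a formal positive charge, and N2 is the terminal one, with a formal negative charge. The alkene has a methyl group on C9 and a trifluoromethoxy group on C3. With their labels, the two partners are `FC(F)(F)c1ccc([N:1]=[N+:4]=[N-:2])cc1` and `C/[CH:9]=[CH:3]\OC(F)(F)F`.

The whole reaction, labelled, is drawn as `FC(F)(F)c1ccc([N:1]=[N+:4]=[N-:2])cc1.C/[CH:9]=[CH:3]\OC(F)(F)F>>C[C@@H:9]1[N:2]=[N:4][N:1](c2ccc(C(F)(F)F)cc2)[C@@H:3]1OC(F)(F)F`. Two bonds form, N1-C3 and N2-C9. N1-N4 drops to a single bond, and C3-C9 drops to a single bond. The product holds a ring of five atoms. In it N2 and N4 are joined by a double bond, the aryl group stays on N1, the trifluoromethoxy group stays on C3 and the methyl group stays on C9.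

As drawn, from left to right, this step is a 1,3-dipolar cycloaddition of an azide to an alkene.

The drawing alone leaves the energies open, and the distances between the atoms that are to bond. To put numbers on the path, two conventions come in. Unless something else is named, an energy here is an electronic energy at B3LYP-D3(BJ)/def2-SVP in the gas phase and a barrier is counted from the complex of the two partners. Bond orders are Wiberg bond orders in the IAO basis.

The atoms to watch are N1 and C3 on one side, N2 and C9 on the other. How far apart do they stand near the start of the stretch in which the bonds change? The point at 3% of the stretch of the path in which the bonds change has an electronic energy at B3LYP-D3(BJ)/def2-SVP in the gas phase of 12.9 kcal/mol above the complex of the two partners, with 2.51 Å for N1-C3 (bond order 0.06), 2.53 Å for N2-C9 (0.06).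

Where does the transition state lie? The transition state is reached at 41% of the stretch of the path in which the bonds change.

How high does it stand? The calculation gives a 22.1 kcal/mol barrier at B3LYP-D3(BJ)/def2-SVP in the gas phase, in electronic energy, above the complex of the two partners, and beside it stands a 26.5 kcal/mol barrier at ωB97M-V/def2-TZVP//B3LYP-D3(BJ)/def2-SVP in the gas phase, in electronic energy, above the complex of the two partners.

At the transition state the reacting atoms N1, N4, N2, C9 and C3 form a ring of five atoms. How much of the change in bond order has been made there? The two forming bonds have made 35% of their change in bond order at the transition state, on average: by that measure (under 40% early, over 60% late) it is early; where it lies on the way, in per cent of the stretch, is another measure. Along the path the bonds change in one stage.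

Toward the close of the stretch the bonds to read are again N1-C3 and N2-C9. What lengths and bond orders do they have at a point near that close? The point at 96% of the stretch of the path in which the bonds change has an electronic energy at B3LYP-D3(BJ)/def2-SVP in the gas phase of 9.5 kcal/mol below the complex of the two partners, with 1.60 Å for N1-C3 (bond order 0.88), 1.50 Å for N2-C9 (0.97).

At 96% of that stretch the path is not yet at its end: the energy there lies 13.3 kcal/mol above the minimum at the product end of the path. The step as a whole has a -22.8 kcal/mol reaction energy at B3LYP-D3(BJ)/def2-SVP in the gas phase, in electronic energy, between the minima at the two ends of the path.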